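Across the step every atom keeps its bonded partners, every ring stays whole, and the last structure carries the same drawing as the first. The step, each time, is the passage of two joined aromatic rings through one plane. Two molecules serve as examples, and each is read at its axis, then at the neighbours of that axis, then along its path from start to end. The energies and geometries are those of OrbMol v2 (a neural network potential).

The first example is `[H]/N=c1/[nH]c(-c2ccc(Br)cc2)[cH:10][c:1](-[c:2]2[cH:6]cc(OC)c[c:8]2[O:3]C)[c:9]1[C:4]#N`, case A. Its axis, C1-C2, links a ring that holds one nitrogen and bears an imine group and a bromophenyl group to a benzene ring that carries methoxy groups. The second example is `CC[O:17][C:16](=O)[c:18]1c(NC(=O)c2ccccc2C(=O)O)s[cH:13][c:11]1-[c:12]1[c:14](-[c:15]2ccccc2)ccc[cH:20]1`, case B. Its axis, C11-C12, links a thiophene ring, which also bears an amide nitrogen on a carbon beside sulfur, to a benzene ring. In both drawings the axis is a single bond between ring carbons, and each ring offers the axis one neighbour with a hydrogen and one neighbour with a substituent. The drawings differ in the ring that faces the benzene ring, a nitrogen ring in case A and a thiophene in case B, and in the reach of the substituents: in case B both begin with a trigonal carbon that carries further atoms.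

The reading of case A starts with the atoms around its axis. Of the four atoms beside the axis of case A, C10 bears a hydrogen, C9 bears a cyano group, C6 bears a hydrogen and C8 bears a methoxy group. In the flat form of case A C9 lines up with C6, and C10 with C8. Along the path the ring planes come into line and then part again. The angle between the two ring planes of case A moves from about 55° through 0° in the transition structure to about 55°. The dihedral angle C9-C1-C2-C8 of case A is 180° at the saddle. On the edge where C9 of case A faces C6, the closest contact at the saddle point is C4···H6 at 2.05 Å. Where C10 of case A passes C8, H10···O3 closes to 1.94 Å in the transition state. C1-C2 of case A goes from 1.48 Å at the start to 1.50 Å in the transition structure and to 1.48 Å at the end. At the start the angle C9-C1-C2 of case A is 121°, at the saddle point 125°, at the end 121°.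

The reading of case B follows the same order. Next to the axis of case B, C18 bears an acyl carbon, C13 bears a hydrogen, C14 bears an aryl ring and C20 bears a hydrogen. In the flat form of case B C18 lines up with C20, and C13 with C14. The angle between the two ring planes of case B is about 75° at the start, 11° in the transition structure and about 70° at the end. Where C18 of case B passes C20, O17···H20 closes to 2.12 Å in the transition state. C16-C18 of case B turns as well on the way, and C14-C15 of case B turns as well on the way. The same pairing holds in both molecules: on each edge a substituent meets a hydrogen, and the two substituents of a molecule lie on opposite edges.

The measure is gas-phase electronic energy, from the first minimum. The paths require a climb of 9.6 kcal/mol to the saddle point for case A and a climb of 14.9 kcal/mol to the saddle point for case B. One starting conformer of each molecule was followed. The end of case A lies at 0.2 kcal/mol against the start, which counts as level. The end minus the start of case B is 0.5 kcal/mol, too little to call one the lower. Each molecule has one located saddle point here, and others may exist. Both energy profiles come from the same calculation, and the comparison rests on that shared footing. The potential imitates ωB97M-V/def2-TZVPD. The comparison of the paths uses the start and the saddle point of each. From case A to case B the barrier goes up by 5.3 kcal/mol. The rings, the substituents and the side chains all change between the drawings. These are different molecules, so a gap in barrier need not come from the axis alone.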